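`[H]/N=[CH:6]/[CH:7](C)[C:8](=O)O`

On the imine carbon C6 of the reactant sit a hydrogen, H6, and a double bond to a nitrogen that carries its own hydrogen, while the neighbouring carbon C7 bears a methyl group, one hydrogen and C8, the carbon of a carboxylic acid group with its carbonyl oxygen and hydroxyl group: `[H]/N=[CH:6]/[CH:7](C)[C:8](=O)O>>C[CH:7]=[C:6]=N.O=[CH:8]O`. In this step, as in every member of its class, a carbon-hydrogen bond forms, a carbon-carbon bond breaks, a carbon-hydrogen bond breaks and a carbon-carbon single bond becomes a double bond; the members are steps that start from one molecule, all from two public data sets and recomputed here. Of a structure only the changing bonds, and which of them have an atom in common, decide on membership; 10 non-hydrogen atoms is the largest member's size. The reacting atoms are the three carbons of the chain, C6, C7 and C8, and the hydrogen H6. C6 and C8, the two carbons that flank C7, exchange H6: C6-H6 breaks and C8-H6 forms. C7-C8 breaks, and this parts the carboxylic acid group from the chain as a molecule of its own. C7-C6 rises to a double bond. At the saddle point the reacting atoms C6, C7, C8 and H6 form a ring of four atoms. One molecule gives two products. C6 now bears no hydrogen and stands between two double bonds, one to C7 and one to nitrogen, the unit of a ketenimine. C8, with the former H6 in place of C7, is the carbon of formic acid. Measured from the minimum at the reactant end of the path, the two barriers share one level, B3LYP-D3(BJ)/def2-SVP, which also gave geometries and harmonic frequencies; the gas counts as ideal, 1 atm, 298.15 K; in this class one molecule passes through the saddle point. A free energy of activation holds more than the electronic barrier: the changes in zero-point energy and thermal enthalpy, and the entropy change times minus the temperature. This step's barrier: 90.7 kcal/mol in electronic energy, 85.7 kcal/mol in free energy; the correction is -5.0 kcal/mol. Over 270 counted steps of the class: a median correction of -3.1 kcal/mol, -6.1 kcal/mol to -2.0 kcal/mol for four in five; this step's correction lies inside that range. For a further step of the class: its electronic barrier less 3.1 kcal/mol, margin 3.0 kcal/mol: enough in at least four of five counted steps. The rule's answer for this step is 87.6 kcal/mol, the calculated barrier 85.7 kcal/mol; they part by 1.9 kcal/mol: inside the margin.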